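`C/N=C1/C[O:6][CH2:9][O:5]1`

I start with the ring in which the bonds change. At the saddle point the reacting atoms C9, H9a and H9b form a ring of three atoms. That is where bonds break and form.

Now the molecule. The reactant is `C/N=C1/C[O:6][CH2:9][O:5]1`. C9 is a methylene carbon. It sits between the two ring oxygens, O6 and O5, and it carries both H9a and H9b. The products are `C/N=C1/C[O+:6]=[C-:9][O:5]1` and `[H][H]`. I read off what must change. C9-H9a breaks. C9-H9b breaks. H9a-H9b forms. Both hydrogens leave the same carbon and go off as one molecule. C9 is left with two neighbours, O6 and O5, and a formal negative charge. O6 is drawn with a formal positive charge, and O6-C9 rises to a double bond. The rest of the five-membered ring and the methylimine group are drawn the same on both sides.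

I need energies now, so I fix the convention: energies are given in electronic energy at B3LYP-D3(BJ)/def2-SVP in the gas phase, unless something else is named, and a barrier is counted from the minimum at the reactant end of the path. The saddle point and the minima on both sides were optimised at B3LYP-D3(BJ)/def2-SVP. The other two levels are single points on those geometries.

What is open? How does the barrier move when the level changes? And how high is it at each level?

I take the shifts before the barriers. The calculation gives this for the level of the same name minus its dispersion term: set against B3LYP-D3(BJ)/def2-SVP, B3LYP/def2-SVP//B3LYP-D3(BJ)/def2-SVP moves the barrier, counted from the minimum at the reactant end of the path, by 0.6 kcal/mol, which counts as about the same, both in electronic energy in the gas phase. Then I go on to the remaining level, where the calculation finds that, set against B3LYP-D3(BJ)/def2-SVP, M06-2X/def2-TZVP//B3LYP-D3(BJ)/def2-SVP raises the barrier, counted from the minimum at the reactant end of the path, by 8.0 kcal/mol, both in electronic energy in the gas phase.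

Now the barriers themselves, in the same order of levels. The calculation gives a barrier of 82.1 kcal/mol in electronic energy above the minimum at the reactant end of the path at B3LYP-D3(BJ)/def2-SVP in the gas phase. Next it gives a barrier of 82.7 kcal/mol in electronic energy above the minimum at the reactant end of the path at B3LYP/def2-SVP//B3LYP-D3(BJ)/def2-SVP in the gas phase. For the remaining level it gives a barrier of 90.1 kcal/mol in electronic energy above the minimum at the reactant end of the path at M06-2X/def2-TZVP//B3LYP-D3(BJ)/def2-SVP in the gas phase.

The reaction energies get their own turn. The calculation gives a reaction energy of 54.4 kcal/mol in electronic energy between the minima at the two ends of the path at B3LYP-D3(BJ)/def2-SVP in the gas phase. Next comes a reaction energy of 53.9 kcal/mol in electronic energy between the minima at the two ends of the path at B3LYP/def2-SVP//B3LYP-D3(BJ)/def2-SVP in the gas phase. The list closes with a reaction energy of 54.0 kcal/mol in electronic energy between the minima at the two ends of the path at M06-2X/def2-TZVP//B3LYP-D3(BJ)/def2-SVP in the gas phase.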